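What sits on the reacting atoms in `C/[C:1](c1ccc(Br)cc1)=[S+:8]\[O-:6].FC(F)(F)[C:9]#[CH:4]>>C[C@:1]1(c2ccc(Br)cc2)[S:8][O:6][C:9](C(F)(F)F)=[CH:4]1`? C1 carries a methyl group and a bromophenyl ring, and a double bond joins it to S8, which bears O6. On the alkyne, C9 carries the trifluoromethyl group and C4 carries a hydrogen. As drawn, from left to right, this step is a 1,3-dipolar cycloaddition of a sulfine (a thiocarbonyl oxide) to an alkyne. What has to change can be read from the drawing: C1-C4 and O6-C9 form, C1-S8 drops to a single bond, and C4-C9 drops to a double bond. The product is a ring of five atoms.

What can be argued while no number is allowed in? The forecaster reasoned that C1 would be the nucleophilic end of the sulfine and that the alkyne would be a strongly electron-poor partner. It reasoned that the orbital match should be good. Bending the linear alkyne at both carbons should cost energy, and the groups on C1 should hinder the approach. And how much energy should the step release? The forecaster reasoned that two pi bonds and the charge separation of the sulfine would be given up while two sigma bonds formed. It expected a strongly exothermic step, tempered a little by the quaternary C1.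

Which energy is meant has to be pinned down next. The level is ωB97M-V/def2-TZVP//B3LYP-D3(BJ)/def2-SVP in the gas phase and the energies are given in electronic energy, unless something else is named; a barrier is counted from the separated molecules. The calculation arrives at a 19.3 kcal/mol barrier in electronic energy above the separated molecules at ωB97M-V/def2-TZVP//B3LYP-D3(BJ)/def2-SVP in the gas phase. The blind forecast of 19.0 kcal/mol for the barrier in electronic energy above the separated molecules at ωB97M-V/def2-TZVP//B3LYP-D3(BJ)/def2-SVP in the gas phase was 0.3 kcal/mol too low, which counts as a hit.

A sceptic now asks how far that number rests on the method. With the saddle point and the minima on both sides kept as optimised at B3LYP-D3(BJ)/def2-SVP, the barrier in electronic energy above the separated molecules in the gas phase comes to 10.5 kcal/mol at B3LYP-D3(BJ)/def2-SVP, 18.4 kcal/mol at B3LYP/6-31G(d), 20.1 kcal/mol at M06-2X/def2-TZVP, 9.7 kcal/mol at PBE0-D3(BJ)/def2-SVP and 19.3 kcal/mol at ωB97M-V/def2-TZVP. Each shift can then be taken singly. To begin with, going from B3LYP-D3(BJ)/def2-SVP to B3LYP/6-31G(d)//B3LYP-D3(BJ)/def2-SVP, in electronic energy in the gas phase, raises the barrier, counted from the separated molecules, by 7.9 kcal/mol. Next, going from B3LYP-D3(BJ)/def2-SVP to M06-2X/def2-TZVP//B3LYP-D3(BJ)/def2-SVP, in electronic energy in the gas phase, raises the barrier, counted from the separated molecules, by 9.6 kcal/mol. And going from B3LYP-D3(BJ)/def2-SVP to PBE0-D3(BJ)/def2-SVP//B3LYP-D3(BJ)/def2-SVP, in electronic energy in the gas phase, moves the barrier, counted from the separated molecules, by 0.8 kcal/mol, which counts as about the same.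

What remains to be known is where the step leads. The path ends with a reaction energy in electronic energy between the minima at the two ends of the path at B3LYP-D3(BJ)/def2-SVP in the gas phase that comes to -54.7 kcal/mol. The step has a reaction energy in electronic energy between the minima at the two ends of the path at ωB97M-V/def2-TZVP//B3LYP-D3(BJ)/def2-SVP in the gas phase that comes to -48.4 kcal/mol. It also has a reaction energy in electronic energy between the separate, relaxed molecules of the two sides at ωB97M-V/def2-TZVP//B3LYP-D3(BJ)/def2-SVP in the gas phase that comes to -51.9 kcal/mol. The blind forecast of -42.0 kcal/mol for the reaction energy in electronic energy between the separate, relaxed molecules of the two sides at ωB97M-V/def2-TZVP//B3LYP-D3(BJ)/def2-SVP in the gas phase was 9.9 kcal/mol too high.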